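As drawn, the reactant `C=C1[CH-:9][C@H:8](N)[N+:6]1=C` is a four-membered ring made of N6, C8, C9 and one further carbon that carries an exocyclic methylene group. N6 bears a formal positive charge and is doubly bonded to a methylene group outside the ring. C9, bonded to C8, holds the formal negative charge and one hydrogen. C8 lies between C9 and N6 and carries an amino group and a hydrogen. The product `C=C(/[CH:9]=[CH:8]/N)[N:6]=C` is an open chain with no formal charges.

Setting the two drawings side by side gives the bookkeeping of the step. C8-N6 breaks, and with that the ring is opened. C9-C8 rises to a double bond, with the amino group at one end of it. N6 keeps its double bond to the methylene group and stays attached to the carbon that bears the other methylene group. The whole change is written `C=C1[CH-:9][C@H:8](N)[N+:6]1=C>>C=C(/[CH:9]=[CH:8]/N)[N:6]=C`.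

The saddle point and the minima on both sides of it were optimised at B3LYP-D3(BJ)/def2-SVP; every other level enters as a single point on those geometries. Two questions are open. How high is the barrier to this ring opening? How does the number differ from level to level?

A convention comes before any energy: what follows is electronic energy at B3LYP-D3(BJ)/def2-SVP in the gas phase wherever nothing else is named, with each barrier counted from the minimum at the reactant end of the path.

For the height of the saddle point, on the geometries optimised at B3LYP-D3(BJ)/def2-SVP, the saddle point's and those of the minima on both sides, the barrier in electronic energy above the minimum at the reactant end of the path in the gas phase comes to 1.1 kcal/mol at B3LYP-D3(BJ)/def2-SVP, 2.2 kcal/mol at M06-2X/def2-TZVP and 1.7 kcal/mol at ωB97M-V/def2-TZVP.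

The energy change across the step is a separate matter. The geometry's own level yields a -52.5 kcal/mol reaction energy in electronic energy between the minima at the two ends of the path at B3LYP-D3(BJ)/def2-SVP in the gas phase. The single points of the next level come out as a -53.7 kcal/mol reaction energy in electronic energy between the minima at the two ends of the path at M06-2X/def2-TZVP//B3LYP-D3(BJ)/def2-SVP in the gas phase. With the remaining level the calculation finds a -53.6 kcal/mol reaction energy in electronic energy between the minima at the two ends of the path at ωB97M-V/def2-TZVP//B3LYP-D3(BJ)/def2-SVP in the gas phase.

What remains is each shift of the barrier against the geometry's own level, taken in the same order of levels. To start, in electronic energy in the gas phase, the change from B3LYP-D3(BJ)/def2-SVP to M06-2X/def2-TZVP//B3LYP-D3(BJ)/def2-SVP raises the barrier, counted from the minimum at the reactant end of the path, by 1.1 kcal/mol. Then, in electronic energy in the gas phase, the change from B3LYP-D3(BJ)/def2-SVP to ωB97M-V/def2-TZVP//B3LYP-D3(BJ)/def2-SVP moves the barrier, counted from the minimum at the reactant end of the path, by 0.6 kcal/mol, which counts as about the same.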